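Start with the bonds in `COC(=O)C[N:1]=[N+:6]=[N-:4].c1ccc([N:3]=[C:9]=[S:5])cc1>>COC(=O)C[n:1]1[n:6][n:4]/[c:9](=[N:3]/c2ccccc2)[s:5]1`: N1-S5 forms and N4-C9 forms, and you can read both off the drawing. S5-C9 drops to a single bond, and so does N1-N6. Follow the atoms round the product and you pass N1, N6, N4, C9 and S5, then come back to N1. The phenyl group stays on N3, and the chain with the ester group stays on N1.

As drawn, from left to right, this step is a 1,3-dipolar cycloaddition of an organic azide to an isothiocyanate. This way round at the carbon-sulfur double bond is one of several ways in which these two partners could add: at either double bond of the isothiocyanate group, and either way round at each; calculation alone does not settle which way such partners take in an experiment.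

What do you want to know about this step? How high is the saddle point between the two partners? And when someone quotes you "the barrier", which number do they mean?

Let us fix a reference before any figure appears: unless something else is named, barriers are counted from the separated molecules and given in electronic energy, in the gas phase, at ωB97M-V/def2-TZVP//B3LYP-D3(BJ)/def2-SVP. Our starting figure is a barrier that comes to 34.0 kcal/mol above the separated molecules, in electronic energy at ωB97M-V/def2-TZVP//B3LYP-D3(BJ)/def2-SVP in the gas phase.

Now walk through the kinds of energy, one at a time, with the same saddle point throughout. Bring in the zero-point energy and you arrive at a barrier that comes to 34.2 kcal/mol above the separated molecules, in electronic energy with zero-point energy at ωB97M-V/def2-TZVP//B3LYP-D3(BJ)/def2-SVP in the gas phase. What comes next? Next on the walk stands a barrier that comes to 33.8 kcal/mol above the separated molecules, in enthalpy at ωB97M-V/def2-TZVP//B3LYP-D3(BJ)/def2-SVP in the gas phase.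

The free energy of activation is the difference in free energy between the saddle point and the starting molecules, at a given temperature and standard state. What does it look like here? You get a barrier that comes to 47.0 kcal/mol above the separated molecules, in free energy (harmonic, 1 atm) at ωB97M-V/def2-TZVP//B3LYP-D3(BJ)/def2-SVP in the gas phase. How do the low modes enter? Treat them after Grimme and you arrive at a barrier that comes to 48.2 kcal/mol above the separated molecules, in free energy (low modes after Grimme, 1 atm) at ωB97M-V/def2-TZVP//B3LYP-D3(BJ)/def2-SVP in the gas phase. And the standard state? Harmonic modes at the other standard state give a barrier that comes to 45.1 kcal/mol above the separated molecules, in free energy (harmonic, 1 M) at ωB97M-V/def2-TZVP//B3LYP-D3(BJ)/def2-SVP in the gas phase. The low modes after Grimme at that same standard state give a barrier that comes to 46.3 kcal/mol above the separated molecules, in free energy (low modes after Grimme, 1 M) at ωB97M-V/def2-TZVP//B3LYP-D3(BJ)/def2-SVP in the gas phase.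

Now hold the geometries still and swap the method. On the geometries optimised at B3LYP-D3(BJ)/def2-SVP, the saddle point's and those of the minima on both sides, the barrier in electronic energy above the separated molecules in the gas phase comes to 28.8 kcal/mol at B3LYP-D3(BJ)/def2-SVP, 35.1 kcal/mol at B3LYP/6-31G(d), 32.2 kcal/mol at B3LYP-D3(BJ)/def2-TZVP, 35.5 kcal/mol at ωB97X-D/6-311+G(d,p) and 34.0 kcal/mol at ωB97M-V/def2-TZVP. Take the geometry's own level as your reference and go through the others in turn. From B3LYP-D3(BJ)/def2-SVP to B3LYP/6-31G(d)//B3LYP-D3(BJ)/def2-SVP the barrier, counted from the separated molecules, rises by 6.3 kcal/mol; both barriers are in electronic energy in the gas phase. From B3LYP-D3(BJ)/def2-SVP to B3LYP-D3(BJ)/def2-TZVP//B3LYP-D3(BJ)/def2-SVP the barrier, counted from the separated molecules, rises by 3.4 kcal/mol; both barriers are in electronic energy in the gas phase. From B3LYP-D3(BJ)/def2-SVP to ωB97X-D/6-311+G(d,p)//B3LYP-D3(BJ)/def2-SVP the barrier, counted from the separated molecules, rises by 6.7 kcal/mol; both barriers are in electronic energy in the gas phase.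

What does a continuum around the molecules do to the climb? With the first model, the barrier, counted from the separated molecules, moves by 0.5 kcal/mol on the way from the gas phase into a conductor-like polarizable continuum model of acetonitrile, at B3LYP-D3(BJ)/def2-SVP, in electronic energy: the two values count as about the same. With the second, the barrier, counted from the separated molecules, falls by 1.9 kcal/mol on the way from the gas phase into the SMD (solvation model based on density) continuum model of acetonitrile, at B3LYP-D3(BJ)/def2-SVP, in electronic energy. With the third, the barrier, counted from the separated molecules, moves by 0.1 kcal/mol on the way from the gas phase into a conductor-like polarizable continuum model of toluene, at B3LYP-D3(BJ)/def2-SVP, in electronic energy: the two values count as about the same. With the fourth, the barrier, counted from the separated molecules, falls by 1.1 kcal/mol on the way from the gas phase into the SMD (solvation model based on density) continuum model of toluene, at B3LYP-D3(BJ)/def2-SVP, in electronic energy.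

Where does the step lead? The step shows a reaction energy of 7.1 kcal/mol between the minima at the two ends of the path, in electronic energy at B3LYP-D3(BJ)/def2-SVP in the gas phase. The step has a reaction energy of 0.8 kcal/mol between the minima at the two ends of the path, in electronic energy at ωB97M-V/def2-TZVP//B3LYP-D3(BJ)/def2-SVP in the gas phase.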